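How close can a forecast made from the drawn structures alone come to this transition state and its barrier?

Let us begin with what the forecaster could see, and what not. It had the structures, the bonds that change, the level and the medium, and no number of the calculation reached it. So let us look at what it had. The reaction is `C[S:5]Cc1cccc(C(F)(F)F)c1.[CH3:4][Br:7]>>C[S@+:5](Cc1cccc(C(F)(F)F)c1)[CH3:4].[Br-:7]`. The step drawn here, read from left to right, is a bimolecular alkylation of a sulfide by an alkyl halide to a sulfonium salt. Partner A is `C[S:5]Cc1cccc(C(F)(F)F)c1`, which bears S5, and partner B is `[CH3:4][Br:7]`, which bears C4 and Br7.

Read the drawing slowly. S5 carries a methyl group and a benzyl group, and the ring of that benzyl group has a trifluoromethyl group in the meta position. C4 is the methyl carbon of partner B and is bonded to Br7. S5-C4 forms and C4-Br7 breaks, so S5 ends up as a cationic centre and Br7 leaves as an anion.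

Now follow the forecaster's reasoning. The forecaster reasoned that the sulfur lone pair should attack C4 from the side opposite the bromine. It expected the methyl group on S5 to leave that approach open, and it judged partner B the easiest substrate for such an attack. The forecaster thought that the trifluoromethyl group would lower the nucleophilicity of S5 and push the barrier upward. The forecaster pictured C4 at the transition state with both axial bonds stretched. It expected charge to be created along the path, and it reasoned that separating charge should cost energy. The forecaster concluded that the bond changes should stay close to balanced and that the transition state would be central. It guessed a figure for the barrier and a length for each of the two bonds.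

Now let us turn to the calculation. It locates the saddle point with a single imaginary frequency of 444i cm-1, and the path runs in one stage. The optimised structure has an angle S5-C4-Br7 of 179° at the transition state.

Take the bond that breaks. The path offers C4-Br7 at 1.97 Å at the reactant end of the path and C4-Br7 at 2.46 Å at the transition state. The forecast of 2.45 Å for C4-Br7 came out 0.01 Å too short, which counts as a hit.

For the bond that forms, the path offers S5-C4 at 1.81 Å at the product end of the path and S5-C4 at 2.43 Å at the transition state. The forecast of 2.35 Å for S5-C4 came out 0.08 Å too short, which counts as a hit.

How far have the two bonds come? By bond order is meant the Wiberg bond order in the IAO basis, by charge the IAO charge. The saddle point has a bond order of 0.42 for S5-C4 at the transition state and a bond order of 0.49 for C4-Br7. S5-C4 stands at 42% of its change in bond order, and C4-Br7 stands at 51% of its change in bond order. On average the two forming and breaking bonds stand at 46% of their change in bond order, with a synchronicity of 0.90 at the transition state. The blind forecast that the transition state would be central holds: this is a central transition state.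

Next, look at the atoms S5 and Br7. For S5 the calculation has 0.04 e on S5 at the reactant end of the path and 0.29 e on S5 at the transition state. For Br7 it has -0.11 e on Br7 at the reactant end of the path and -0.61 e on Br7 at the transition state. Partner A has given up 0.34 e of charge at the transition state, and partner B has taken up 0.34 e of charge at the transition state.

That leaves the question of what it costs to reach this structure. Barriers are counted from the complex of the two partners; unless something else is named they are given in electronic energy, in a conductor-like polarizable continuum model of acetonitrile, at B3LYP-D3(BJ)/ma-def2-SVP (with p functions on hydrogen); the geometries were optimised in that medium too. The electronic distortion energy of partner A at B3LYP-D3(BJ)/ma-def2-SVP (with p functions on hydrogen) in a conductor-like polarizable continuum model of acetonitrile, 0.4 kcal/mol, is smaller than that of partner B, 21.7 kcal/mol. Against that stands an electronic interaction energy of -12.1 kcal/mol between the two distorted partners at the transition state at B3LYP-D3(BJ)/ma-def2-SVP (with p functions on hydrogen) in a conductor-like polarizable continuum model of acetonitrile. Over the whole step, the computed result is a reaction energy of -8.7 kcal/mol in electronic energy between the minima at the two ends of the path at B3LYP-D3(BJ)/ma-def2-SVP (with p functions on hydrogen) in a conductor-like polarizable continuum model of acetonitrile.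

The climb itself comes in four versions. One is a barrier of 20.0 kcal/mol in electronic energy above the complex of the two partners at M06-2X/def2-TZVP//B3LYP-D3(BJ)/ma-def2-SVP (with p functions on hydrogen) in a conductor-like polarizable continuum model of acetonitrile. Another is a barrier of 16.7 kcal/mol in electronic energy above the complex of the two partners at PBE0-D3(BJ)/def2-TZVP//B3LYP-D3(BJ)/ma-def2-SVP (with p functions on hydrogen) in a conductor-like polarizable continuum model of acetonitrile. A third is a barrier of 14.4 kcal/mol in electronic energy above the complex of the two partners at B3LYP-D3(BJ)/def2-TZVP//B3LYP-D3(BJ)/ma-def2-SVP (with p functions on hydrogen) in a conductor-like polarizable continuum model of acetonitrile. The fourth is a barrier of 14.9 kcal/mol in electronic energy above the complex of the two partners at B3LYP-D3(BJ)/ma-def2-SVP (with p functions on hydrogen) in a conductor-like polarizable continuum model of acetonitrile. The blind forecast of 22.0 kcal/mol for the barrier in electronic energy above the complex of the two partners at B3LYP-D3(BJ)/ma-def2-SVP (with p functions on hydrogen) in a conductor-like polarizable continuum model of acetonitrile came out 7.1 kcal/mol too high.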